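To make in `O=Cc1cccc([C:1]#[N+:9][S-:6])c1.CO[CH:8]=[CH2:5]>>CO[C@@H:8]1[S:6][N:9]=[C:1](c2cccc(C=O)c2)[CH2:5]1`: the new bonds C1-C5 and S6-C8; nothing breaks outright, but the triple bond C1-N9 ends as a double bond and C5-C8 drops to a single bond. The step drawn here, read from left to right, is a 1,3-dipolar cycloaddition of a nitrile sulfide to an alkene.

The nitrile sulfide is a chain of three atoms, C1, N9 and S6, with a formal plus charge on N9 and a formal minus charge on the terminal S6. C1 carries a benzene ring, and that ring has a formyl group meta to C1. The formyl group has no labelled atoms and comes through the step as drawn. S6 has nothing attached beyond N9.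

The second molecule is an alkene with a methoxy group on C8: C8 bears that oxygen and one hydrogen, and C5 is a bare methylene end with two hydrogens. The pairing as drawn puts the methylene end C5 on the nitrile carbon C1 and the methoxy-bearing C8 on the terminal sulfur S6. Sulfur and nitrogen stay bonded to each other, and no atom leaves, so both molecules end up in one product.

New in the product is a five-membered ring of S6, N9, C1, C5 and C8, with no formal charges left. C1 now bears the benzene ring and a double bond to N9, and C8 is a stereocentre carrying methoxy, hydrogen, S6 and C5, drawn as one configuration.

The geometries come from B3LYP-D3(BJ)/def2-SVP; the barriers, electronic energies in the gas phase, count from the separated molecules. -1.4 kcal/mol: by so much this step's barrier moves from M06-2X/def2-TZVP, 9.7 kcal/mol, to ωB97M-V/def2-TZVP, 8.3 kcal/mol. Its class, 462 steps computed alike, has a median of -1.4 kcal/mol for that change, with eight of ten from -2.1 kcal/mol to -0.9 kcal/mol: this step lies inside that span. The barrier at M06-2X/def2-TZVP with the class's median added came within 0.7 kcal/mol of the barrier at ωB97M-V/def2-TZVP in eight of ten or more of these steps: allow for as much on a next step of the class. On this step itself 9.7 kcal/mol with the median added gives 8.3 kcal/mol, 0.0 kcal/mol from the 8.3 kcal/mol at ωB97M-V/def2-TZVP: within that allowance; without the median added the miss is 1.4 kcal/mol; this step is itself among the 462 steps counted.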